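Both reactions use the same partner, `O=C1C=CC(=O)O1`, and the same set of bond changes, drawn for one member as `N#Cc1cccc([N:9]=[N+:5]=[N-:6])c1.O=C1OC(=O)[CH:7]=[CH:4]1>>N#Cc1cccc([N:9]2[N:5]=[N:6][C@@H:7]3C(=O)OC(=O)[C@H:4]23)c1`. Two bonds form, N9-C4 and N6-C7. C4-C7 drops to a single bond, and N9-N5 drops to a single bond as well. At the transition state the reacting atoms form a ring of five atoms.

What I swap is the aryl group on N9. One azide is `N#Cc1cccc([N:9]=[N+:5]=[N-:6])c1`, with a cyano group at position three of the benzene ring. The other is `Cc1ccc([N:9]=[N+:5]=[N-:6])cc1`, with a methyl group at position four. The ring stands directly on N9, an atom that gains a bond. The substituent itself sits further off, out on that ring.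

For a synthetic chemist, the questions are plain. What does this swap do to the barrier? Does it disturb the way the two new bonds form? Where does the step end in each case?

Now the energies: the setting, unless another is named: electronic energy, ωB97M-V/def2-TZVP//B3LYP-D3(BJ)/def2-SVP, the gas phase, with a barrier measured from the separated molecules. Going across the pair, from the 4-methylphenyl member to the 3-cyanophenyl member the barrier in electronic energy above the separated molecules at ωB97M-V/def2-TZVP//B3LYP-D3(BJ)/def2-SVP in the gas phase goes up by 1.6 kcal/mol, from 15.6 kcal/mol to 17.2 kcal/mol.

Next come the two transition states, one at a time. The charges are IAO charges and the bond orders are of Wiberg's kind, in the IAO basis, at B3LYP-D3(BJ)/def2-SVP. The swapped ring stands on N9, so the bond to ask about is N9-C4, and then its partner at the other end of the azide, N6-C7. Has one of them come further in either member? At the transition state of the 3-cyanophenyl member, N6-C7 and N9-C4 are about equally far along. Turning to the other ring, N6-C7 and N9-C4 are about equally far along at the transition state of the 4-methylphenyl member.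

Now the two new bonds and their end atoms, side by side: the two members are about the same in the share of its change in bond order that N9-C4 has made, the share of its change in bond order that N6-C7 has made, the charge on N9, the charge on N6, the charge on C4 and the charge on C7, all at the transition state. Along the path, the transition state is central in both members.

That leaves the end of the step, where the reaction energy in electronic energy between the separate, relaxed molecules of the two sides at ωB97M-V/def2-TZVP//B3LYP-D3(BJ)/def2-SVP in the gas phase for the 4-methylphenyl member, -24.4 kcal/mol, and that for the 3-cyanophenyl member, -23.8 kcal/mol, are about the same.

One more pair of barriers comes from the geometry calculation: the barrier in electronic energy above the separated molecules at B3LYP-D3(BJ)/def2-SVP in the gas phase for the 3-cyanophenyl member, 11.2 kcal/mol, is higher than that for the 4-methylphenyl member, 9.8 kcal/mol.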